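Two molecules, `CC[C:6]#[N+:1][O-:3]` and `COC(=O)[C:5](F)=[CH2:9]`, can combine in two ways, and the difference lies in which atom meets which. The nitrile oxide offers two ends for new bonds, its carbon C6 and its oxygen O3, with N1 between them. The alkene offers two ends as well: C5, which bears the fluorine and the ester group, and C9, a methylene end. Two pairings are open. The first path is called substituted carbon at carbon: `CC[C:6]#[N+:1][O-:3].COC(=O)[C:5](F)=[CH2:9]>>CC[C:6]1=[N:1][O:3][CH2:9][C@@:5]1(F)C(=O)OC`. On this path C6-C5 forms and O3-C9 forms. The second is called substituted carbon at oxygen: `CC[C:6]#[N+:1][O-:3].COC(=O)[C:5](F)=[CH2:9]>>CC[C:6]1=[N:1][O:3][C@:5](F)(C(=O)OC)[CH2:9]1`. On this path C6-C9 forms and O3-C5 forms. Each path thus makes two new bonds and closes a ring of five atoms. The drawings also show what the paths share: in each, the triple bond C6-N1 drops to a double bond and C5-C9 drops to a single bond. The products differ in one connection. The carbon bearing the fluorine and the ester group is bonded to the ring carbon that carries the ethyl group in `CCC1=NOC[C@@]1(F)C(=O)OC`, and to the ring oxygen in `CCC1=NO[C@](F)(C(=O)OC)C1`.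

Several questions are open. What are the distances across the new bonds at each transition state? How high is the barrier on each path? Which of the two paths has the lower one?

At each transition state the reacting atoms form a ring of five atoms, and the ester carbonyl group is s-cis to the reacting double bond C5-C9. The distances come first. The optimised saddle point of the first path has C6-C5 at 2.20 Å and O3-C9 at 2.15 Å at the transition state of the substituted carbon at carbon path. The second path shows C6-C9 at 2.15 Å and O3-C5 at 2.41 Å at the transition state of the substituted carbon at oxygen path.

Each new bond can also be followed through its bond order. Throughout this discussion, by bond order is meant the Wiberg bond order in the IAO basis, at B3LYP-D3(BJ)/def2-SVP. C6-C5 has covered 30% of the way to its product bond order at the transition state of the substituted carbon at carbon path, and O3-C9 has covered 32% of the way to its product bond order. Turning to the other pairing, C6-C9 has covered 32% of the way to its product bond order at the transition state of the substituted carbon at oxygen path, and O3-C5 has covered 17% of the way to its product bond order.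

Now the heights. Energies are given in electronic energy at ωB97M-V/def2-TZVP//B3LYP-D3(BJ)/def2-SVP in the gas phase, unless something else is named, and a barrier is counted from the separated molecules. Set side by side in the calculation, from the substituted carbon at oxygen path to the substituted carbon at carbon path the barrier in electronic energy above the separated molecules at ωB97M-V/def2-TZVP//B3LYP-D3(BJ)/def2-SVP in the gas phase goes up by 1.5 kcal/mol, from 11.4 kcal/mol to 12.9 kcal/mol. The substituted carbon at oxygen path is favoured over the substituted carbon at carbon path, of the paths computed.

What sets the two transition states apart? One question is the balance between the two new bonds within each structure. At the transition state of the substituted carbon at oxygen path, C6-C9 is further along than O3-C5. For the other pairing, O3-C9 and C6-C5 are about equally far along at the transition state of the substituted carbon at carbon path. A further question is where each saddle point stands between the starting molecules and the ring. The transition state is early in both paths.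

The two products have energies of their own. The reaction energy in electronic energy between the separate, relaxed molecules of the two sides at ωB97M-V/def2-TZVP//B3LYP-D3(BJ)/def2-SVP in the gas phase on the substituted carbon at carbon path, -45.8 kcal/mol, is higher than that on the substituted carbon at oxygen path, -54.5 kcal/mol. One further pair of barriers remains, from the method that supplied the geometries, for the reader to set beside the gap given above. The barrier in electronic energy above the separated molecules at B3LYP-D3(BJ)/def2-SVP in the gas phase on the substituted carbon at oxygen path, 6.3 kcal/mol, is lower than that on the substituted carbon at carbon path, 8.5 kcal/mol.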